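Where does the acid proton stand at the transition state of this step: on oxygen, on nitrogen, or between them? The reaction as drawn is `CCn1cc(COc2ccc(F)cc2/[CH:8]=[N:5]\c2ccc(F)cc2)nn1.C/[CH:10]=[CH:6]\[N:4]1CCC[C@H]1[C:2](=O)[OH:9]>>CCn1cc(COc2ccc(F)cc2[C@H:8]([NH:5]c2ccc(F)cc2)[C@H:10](C)/[CH:6]=[N+:4]2/CCC[C@H]2[C:2](=O)[O-:9])nn1`. The left-hand reactant is the substrate and the right-hand reactant is the propanal proline enamine.

In kind, the step is an addition of a proline enamine to an imine.

In the substrate, C8 carries one hydrogen and an aromatic ring that also bears fluorine and an ether oxygen. C8 is doubly bonded to N5, and N5 bears a second fluorinated aromatic ring. The enamine is built on a five-membered ring. N4 is the nitrogen of that ring and is bonded to C6, and C6 is doubly bonded to C10, which carries a methyl group. The ring carbon next to N4 bears the carboxylic acid group, in which C2 is the carbonyl carbon and O9 is the hydroxyl oxygen, bonded to H9.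

Two bonds form, C8-C10 and N5-H9, and one breaks, H9-O9. C6-C10 turns into a single bond, N4-C6 rises to a double bond, and C8-N5 turns into a single bond. In the product, N4 carries a formal positive charge and O9 a formal negative charge.

How long are the three bonds that form or break? In the reactant, the acid group shows an H9-O9 separation of 0.99 Å at the reactant end. The optimised transition state has C8-C10 measuring 2.30 Å and N5-H9 at 1.09 Å and H9-O9 at 1.44 Å at the transition state. In the product stand a C8-C10 distance of 1.59 Å at the product end of the path and an N5-H9 distance of 1.01 Å at the end of the path.

GFN2-xTB provided the Wiberg bond orders. What bond orders go with these lengths? For the three bonds that form or break, the transition state has a bond order of 0.27 for C8-C10 in the transition state, a bond order of 0.69 for N5-H9 and a bond order of 0.19 for H9-O9. What of C6-C10, N4-C6, C8-N5 and O9-C2? The enamine part of the saddle point has a bond order of 1.47 for C6-C10 and a bond order of 1.35 for N4-C6. The imine part has a bond order of 1.40 for C8-N5, and the acid group has a bond order of 1.39 for O9-C2.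

How high does the barrier lie, and how much energy separates the two sides? For the energies that now come in, the scale is gas-phase electronic energy, from the complex of both partners, if nothing else is said. The source of both geometries and energies is OrbMol v2, which is a neural network potential. For the step as drawn, the calculation shows a barrier of 22.3 kcal/mol. This step carries a reaction energy that comes to 0.4 kcal/mol from start to end of the path. The path began from a single initial conformer. The potential was built to copy ωB97M-V/def2-TZVPD. To match DFT on like steps, the energy of the saddle point was lowered by three tenths of a kcal/mol.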